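`C[C:2](=O)[O:5]/[C:9](C)=[N:8]/c1cc(F)cc(F)c1`

What does swapping the group on N8 do to the shift of the acetyl group from oxygen to nitrogen?

The single change is that group: 3,5-difluorophenyl in one member, methoxymethyl in the other. Take the 3,5-difluorophenyl member as drawn: `C[C:2](=O)[O:5]/[C:9](C)=[N:8]/c1cc(F)cc(F)c1>>C[C:2](=O)[N:8](c1cc(F)cc(F)c1)[C:9](C)=[O:5]`. The methoxymethyl member goes from `COC/[N:8]=[C:9](\C)[O:5][C:2](C)=O` to `COC[N:8]([C:9](C)=[O:5])[C:2](C)=O`.

Read the reactant along its chain. C2 carries a methyl group and a carbonyl oxygen and is bonded to O5. O5 is bonded to C9, which carries a methyl group and a double bond to N8. In the product, C2 sits on N8, and O5 is a carbonyl oxygen on C9. Both members therefore make the same changes: N8-C2 forms, O5-C2 breaks, C9-O5 rises to a double bond and C9-N8 drops to a single bond. The varied group stands directly on N8, an atom that gains a bond.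

Four questions are open. How high is each barrier? What charge sits on N8 at each transition state? How far has each reacting bond come? Where does each reaction end?

Energies are given in electronic energy at ωB97M-V/def2-TZVP//B3LYP-D3(BJ)/def2-SVP in the gas phase, unless something else is named, and a barrier is counted from the reactant at its lowest located minimum. Now the barrier: going from the methoxymethyl member to the 3,5-difluorophenyl member raises the barrier in electronic energy above the reactant at its lowest located minimum at ωB97M-V/def2-TZVP//B3LYP-D3(BJ)/def2-SVP in the gas phase by 2.8 kcal/mol, from 18.2 kcal/mol to 21.0 kcal/mol.

Turn next to the two transition states. By bond order is meant the Wiberg bond order in the IAO basis, by charge the IAO charge, at B3LYP-D3(BJ)/def2-SVP. Begin at the atom that carries the group: the charge on N8 at the transition state of the 3,5-difluorophenyl member, -0.28 e, is more positive than that at the transition state of the methoxymethyl member, -0.34 e. How far has the new bond N8-C2 come, and what do O5 and C2 carry? The two members are about the same in the share of its change in bond order that N8-C2 has made, the charge on O5 and the charge on C2, all at the transition state. The bond to ask about next is the breaking one, O5-C2. The share of its change in bond order that O5-C2 has made at the transition state of the methoxymethyl member, 45%, is smaller than that at the transition state of the 3,5-difluorophenyl member, 52%. And where does each transition state stand on the path? The transition state is central in both members.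

Now the end of the step: the reaction energy in electronic energy between the separate, relaxed molecules of the two sides at ωB97M-V/def2-TZVP//B3LYP-D3(BJ)/def2-SVP in the gas phase for the 3,5-difluorophenyl member, -10.6 kcal/mol, is higher than that for the methoxymethyl member, -17.6 kcal/mol. Last comes the pair of barriers from the method that supplied the geometries: the barrier in electronic energy above the reactant at its lowest located minimum at B3LYP-D3(BJ)/def2-SVP in the gas phase for the 3,5-difluorophenyl member, 17.9 kcal/mol, is higher than that for the methoxymethyl member, 16.4 kcal/mol.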